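The alkyne `[CH:2]#[C:1]C` is unsymmetrical: a methyl group sits on C1, and C2 is the terminal carbon with its own hydrogen. Its partner `CC[S:4][OH:5]` has an ethyl group on S4, and S4 is joined to O5, which carries H5. With the labels on the reacting atoms, the step is `C[C:1]#[CH:2].CC[S:4][OH:5]>>CC[S@@:4](/[CH:2]=[CH:1]/C)=[O:5]`. As drawn, from left to right, this step is a syn addition of a sulfenic acid to an alkyne over five centres, giving the vinyl sulfoxide. Read from the two sides, C1-H5 and C2-S4 are new bonds, and O5-H5 is lost, all in the same step. In the product, C1 carries the methyl group and the former H5, while S4 carries the ethyl group, C2 and O5.

The saddle point and the minima on both sides were optimised at B3LYP-D3(BJ)/def2-SVP, and every other level here is a single point on those structures. How high is the barrier at the geometry's own level? What does each of the other levels do to that number? And what does the reaction energy come to at each level? Unless the sentence names something else, read every energy as electronic energy at B3LYP-D3(BJ)/def2-SVP in the gas phase and every barrier as measured from the separated molecules.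

The first level to take has the same functional as the geometry's own and another basis set. From B3LYP-D3(BJ)/def2-SVP to B3LYP-D3(BJ)/6-31G(d)//B3LYP-D3(BJ)/def2-SVP the barrier, counted from the separated molecules, moves by 0.0 kcal/mol: the two values count as about the same; both barriers are in electronic energy in the gas phase. The second has another functional on the same basis set. From B3LYP-D3(BJ)/def2-SVP to PBE0-D3(BJ)/def2-SVP//B3LYP-D3(BJ)/def2-SVP the barrier, counted from the separated molecules, falls by 2.7 kcal/mol; both barriers are in electronic energy in the gas phase. The third differs from the geometry's own level in functional and basis set alike. From B3LYP-D3(BJ)/def2-SVP to M06-2X/6-311+G(d,p)//B3LYP-D3(BJ)/def2-SVP the barrier, counted from the separated molecules, rises by 8.6 kcal/mol; both barriers are in electronic energy in the gas phase.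

Now the barriers themselves, in that order. For the geometry's own level, the calculation gives a barrier of 11.5 kcal/mol in electronic energy above the separated molecules at B3LYP-D3(BJ)/def2-SVP in the gas phase. The first single point carries a barrier of 11.5 kcal/mol in electronic energy above the separated molecules at B3LYP-D3(BJ)/6-31G(d)//B3LYP-D3(BJ)/def2-SVP in the gas phase. The second single point carries a barrier of 8.8 kcal/mol in electronic energy above the separated molecules at PBE0-D3(BJ)/def2-SVP//B3LYP-D3(BJ)/def2-SVP in the gas phase. The third single point carries a barrier of 20.1 kcal/mol in electronic energy above the separated molecules at M06-2X/6-311+G(d,p)//B3LYP-D3(BJ)/def2-SVP in the gas phase.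

What remains is the relation between the two ends of the step, the alkyne and its partner on one side and the vinyl sulfoxide on the other. The geometry's own level assigns a -25.8 kcal/mol reaction energy in electronic energy between the separate, relaxed molecules of the two sides at B3LYP-D3(BJ)/def2-SVP in the gas phase. Next comes a -31.2 kcal/mol reaction energy in electronic energy between the separate, relaxed molecules of the two sides at B3LYP-D3(BJ)/6-31G(d)//B3LYP-D3(BJ)/def2-SVP in the gas phase. The second single point yields a -30.3 kcal/mol reaction energy in electronic energy between the separate, relaxed molecules of the two sides at PBE0-D3(BJ)/def2-SVP//B3LYP-D3(BJ)/def2-SVP in the gas phase. The third yields a -19.4 kcal/mol reaction energy in electronic energy between the separate, relaxed molecules of the two sides at M06-2X/6-311+G(d,p)//B3LYP-D3(BJ)/def2-SVP in the gas phase. Outside that comparison, ωB97M-V/def2-TZVP, which benchmarks usually find more accurate, gives this step a barrier of 17.1 kcal/mol and a reaction energy of -30.1 kcal/mol on the same geometries.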